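`COc1cccc([C:4]2=[CH:8][C@@H:1](C)[O:7][C:6](=O)[CH2:5]2)c1`

The bonds that have to be broken are C5-C6 and C1-O7, both in the ring of the left-hand molecule in this reaction: `COc1cccc([C:4]2=[CH:8][C@@H:1](C)[O:7][C:6](=O)[CH2:5]2)c1>>COc1cccc([C:4](/[CH:8]=[CH:1]\C)=[CH2:5])c1.O=[C:6]=[O:7]`. The step drawn here, read from left to right, is a retro-hetero-Diels-Alder loss of carbon dioxide from a 3,6-dihydro-2-pyranone to a diene. The reactant is a cyclic ester with a six-membered ring, which runs C4, C8, C1, O7, C6, C5 and back to C4. C6 is the carbonyl carbon, bonded to the ring oxygen O7 on one side and to the methylene carbon C5 on the other. C1 is a stereocentre next to O7, and it bears a methyl group and one hydrogen. C8 bears one hydrogen and is joined to C4 by the ring double bond. C4 carries a phenyl ring with a methoxy group meta to C4. C5-C6 breaks, and C1-O7 breaks. These two breaks release C6 with both its oxygens as carbon dioxide, in which O7-C6 rises to a double bond. No new bond joins atoms that were apart in the reactant. In the carbon chain left behind, C4-C8 drops to a single bond, while C5-C4 and C8-C1 each rise to a double bond. The new open diene ends in a methylene at C5, and its methyl group on C1 stands cis to C4 across C8-C1 as drawn. One level throughout, B3LYP-D3(BJ)/def2-SVP, gas phase, geometries and harmonic frequencies included; in this class one molecule passes through the saddle point; each barrier is taken from the reactant at its lowest located minimum. At absolute zero the vibrations still hold energy, the zero-point energy; its change up to the saddle point corrects the electronic barrier. A correction of -2.4 kcal/mol leads from this step's barrier of 40.1 kcal/mol in electronic energy to 37.7 kcal/mol with zero-point energy. The class is counted over 491 steps: their median correction is -2.5 kcal/mol, and four in five of them fall between -2.8 kcal/mol and -2.1 kcal/mol; the step told here lies inside that range. A margin of 0.4 kcal/mol around the electronic barrier less 2.5 kcal/mol took in at least four in five of these steps: keep it for a further step. Applied here the rule yields 37.6 kcal/mol, the calculation 37.7 kcal/mol; that leaves 0.1 kcal/mol, which is inside the margin.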